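Notes to self on the exchange between `C=[C:1](C)[NH:9]N` and `N[CH:3]=[O:8]`, giving `C=C(C)OC(N)NN`.

Start with what sits where. C1 is the substituted carbon of an alkene: it carries a methyl group, a double bond to a methylene end, and N9. N9 bears one hydrogen and an amino group. In the other molecule, C3 carries a hydrogen, an amino group and the double bond to O8. With labels the whole thing is `C=[C:1](C)[NH:9]N.N[CH:3]=[O:8]>>C=[C:1](C)[O:8][CH:3](N)[NH:9]N`.

Reading reactants against product: N9-C3 forms, C1-O8 forms, and N9-C1 breaks. C3-O8 drops to a single bond. The four atoms C1, N9, C3 and O8 make up a ring of four atoms at the transition state. In the product C3 has four single bonds, to O8, N9, its own amino group and a hydrogen. C1 keeps its methyl group and its methylene end.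

What would one say from the structures alone? The forecaster reasoned that a square of reacting atoms should give poor overlap and should cost a good deal whatever the substituents. It thought that the nitrogen with its amino neighbour would act as a nucleophile toward the formyl carbon. The forecaster pictured the alkene carbon as reluctant to give up its nitrogen until oxygen would already be arriving. The attack of nitrogen on the formyl carbon was therefore expected to open the path, and the oxygen was expected to swing over only afterwards while the old carbon-nitrogen bond would stretch. The forecaster inferred that the saddle point should be displaced toward the product side. It reasoned that the path would show an addition-like part and then a second part of oxygen attack with nitrogen departure. The forecaster judged that no strong driving force would help the barrier, and it guessed a height usual for four-centre exchanges with lone pairs assisting.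

Now the path itself. Two conventions to fix for later reading: unless something else is named, an energy here is an electronic energy at B3LYP-D3(BJ)/def2-SVP in the gas phase, and a barrier is counted from the complex of the two partners; and the bond orders are of Wiberg's kind, in the IAO basis.

Where do the three bonds of the square stand near the reactant end? In the calculation, at 26% of the stretch of the path in which the bonds change the electronic energy at B3LYP-D3(BJ)/def2-SVP in the gas phase is 30.8 kcal/mol above the complex of the two partners, with N9-C3 at 1.85 Å (bond order 0.40), C1-O8 at 2.40 Å (0.02), N9-C1 at 1.46 Å (0.98).

Next thing to look up is the top. The climb comes out as a barrier of 63.4 kcal/mol in electronic energy above the complex of the two partners at B3LYP-D3(BJ)/def2-SVP in the gas phase. A single point on the same geometry has a barrier of 61.6 kcal/mol in electronic energy above the complex of the two partners at ωB97M-V/def2-TZVP//B3LYP-D3(BJ)/def2-SVP in the gas phase. On the height, the blind forecast of 44.0 kcal/mol for the barrier in electronic energy above the complex of the two partners at B3LYP-D3(BJ)/def2-SVP in the gas phase was 19.4 kcal/mol too low.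

How far along does the top lie? Computed, the transition state lies at 64% of the stretch of the path in which the bonds change. The blind forecast that the transition state would be late does not hold: judged by how far the bond changes have come, the transition state is central.

Then the sequence of the bonds. N9-C3 is half changed at 35% of the stretch of the path in which the bonds change, and C1-O8 is half changed at 65% of that stretch. For the bond that has to go, N9-C1 is half changed at 65% of that stretch. The blind forecast that N9-C3 would change before C1-O8 along the path holds: along the path C1-O8 lags behind N9-C3.

Regarding the overall shape of the profile, the forecast that the path would run in two stages does not hold: the path runs in one stage.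

What is left to check is the product end, with the same three bonds of the square: at 100% of the stretch of the path in which the bonds change the electronic energy at B3LYP-D3(BJ)/def2-SVP in the gas phase is 34.4 kcal/mol above the complex of the two partners, with N9-C3 at 1.43 Å (bond order 1.00), C1-O8 at 1.41 Å (0.96), N9-C1 at 2.28 Å (0.05).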